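A chlorine and a hydrogen sit on the end carbon of chloroketene, `ClC=[C:8]=[O:5]`, and this carbon is joined by a double bond to C8, the central ketene carbon, which in turn carries O5. The reacting atoms of this molecule are C8 and O5; the carbon that bears the chlorine is next to C8 and takes part in none of the listed bond changes. The second molecule, `CO[C:9](C)=[C:2]=O`, is also a ketene. Its end carbon, C9, carries a methoxy group and a methyl group, and its central carbon, C2, carries a carbonyl oxygen. The reacting atoms here are C9 and C2, so both substituents stand directly on a reacting atom.

The two molecules are joined at two sites. A new bond C9-C8 forms, linking the end carbon of the methoxy methyl ketene to the central carbon of chloroketene. A new bond C2-O5 forms, linking the central carbon of the methoxy methyl ketene to the oxygen of chloroketene. C9-C2 drops to a single bond. C8-O5 drops to a single bond as well. Both of these remain in the product as ring bonds.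

The product, `CO[C@:9]1(C)[C:2](=O)[O:5]/[C:8]1=C/Cl`, is a four-membered lactone. Its ring runs from C9 to C8, on to O5, on to C2 and back to C9, as the labelled structure `CO[C@@:9]1(C)/[C:8](=C\Cl)[O:5][C:2]1=O` has it. The methoxy and methyl groups both stay on C9, which now also bonds to C8 and C2 and is a stereocentre. C2 is the lactone carbonyl carbon, and O5 is the ring oxygen. C8 keeps its double bond to the carbon bearing chlorine and hydrogen, and that carbon stands outside the ring.

For this reaction's class there is a card, counted over 44 reactions that we computed ourselves; as drawn, each is a [2+2] cycloaddition of two ketenes to a 4-alkylidene beta-lactone (the diketene type), and each has a path that joins its two ends; all of them pair ketene or a monosubstituted ketene with a disubstituted ketene, come from parent structures in which the group on the end carbon of one ketene and the second group, beside methyl, on the end carbon of the other are varied, and have 8 to 10 non-hydrogen atoms in all. A barrier counts from the separated molecules; all energies are electronic, at ωB97M-V/def2-TZVP//B3LYP-D3(BJ)/def2-SVP in the gas phase. On the card the middle eight tenths of the barriers run from 9.5 kcal/mol to 20.2 kcal/mol, around a median of 15.7 kcal/mol. Tried on its own members, each left out in turn, the median of the others misses the calculated barrier by 3.5 kcal/mol on the mean; 43% of these estimates lie within two kcal/mol. Left out in its turn, this reaction is given 15.9 kcal/mol. The barrier from the calculation itself is 14.2 kcal/mol. Among the card's barriers this one lies inside the span that holds eight of ten. At 1.7 kcal/mol too high, the estimate's miss is smaller than the card's mean error of 3.5 kcal/mol. At the saddle point, C9-C8 measures 1.63 Å to 2.05 Å in eight of ten of the card's reactions, 1.91 Å by the card's estimate and 1.97 Å in the calculation; C2-O5 measures 2.18 Å to 2.51 Å in eight of ten of the card's reactions, 2.42 Å by the card's estimate and 2.44 Å in the calculation. As judged by how far its bonds have changed, the saddle point is early.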